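`O=c1o[cH:9][cH:3][cH:4][c:8]1F.CO[C:2]#[C:1]C>>CO[C:2]1=[C:1](C)[C@:8]2(F)C(=O)O[C@H:9]1[CH:3]=[CH:4]2`

`O=c1o[cH:9][cH:3][cH:4][c:8]1F.C[C:1]#[C:2]Br>>C[C:1]1=[C:2](Br)[C@@H:9]2OC(=O)[C@@:8]1(F)[CH:4]=[CH:3]2`

Taken from left to right as drawn, the one reaction is a Diels-Alder reaction of a 2-pyrone with an alkyne and so is the other.

The methoxy member and the bromo member share one pyrone, a six-membered ring with one ring oxygen, a carbonyl group and a fluorine substituent, and each has an alkyne with a methyl group at one end. On the left-hand side of each reaction stand these two separate molecules. In the pyrone, C9 is bonded to the ring oxygen, and C8 carries the fluorine and is bonded to the carbonyl carbon. The methyl group stands on C1. On the right-hand side of each reaction stands one bridged molecule. Two bonds form, C8-C1 and C9-C2, and the drawing shows none that breaks. C1-C2 drops from a triple to a double bond, C3-C9 and C8-C4 each drop to a single bond, and C4-C3 rises to a double bond. The carbonyl carbon and the ring oxygen now form a bridge between C8 and C9. The one changed group stands on C2: a methoxy group in the methoxy member, a bromine atom in the bromo member. On both sides it sits directly on C2, an atom whose bonds change. On the right-hand side, C2 is bonded to C9 and to C1.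

Gas phase and electronic energy are common to the four reaction energies; two reaction energies within 1.0 kcal/mol of each other are too close to call; otherwise the more negative one is named as the lower; the structures of reactants and products were optimised once, at B3LYP-D3(BJ)/def2-SVP, and both levels use them; a reaction energy is, for both members, the difference between the separate, relaxed molecules of the two sides, left-hand side subtracted from right-hand side.

At M06-2X/def2-TZVP, -41.2 kcal/mol is computed as the reaction energy of the methoxy member, -39.8 kcal/mol as that of the bromo member; the difference comes to 1.4 kcal/mol, and the lower value belongs to the methoxy member.

For the reaction energy at ωB97M-V/def2-TZVP the calculation returns -47.1 kcal/mol for the methoxy member and -45.7 kcal/mol for the bromo member; the difference comes to 1.4 kcal/mol, and the lower value belongs to the methoxy member.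

The difference, the bromo member's reaction energy less the methoxy member's, is itself a reaction energy: that of a formal exchange, the bromo member's reaction run forwards and the methoxy member's run backwards.

The shifts from M06-2X/def2-TZVP to ωB97M-V/def2-TZVP are -5.9 kcal/mol (the methoxy member) and -5.9 kcal/mol (the bromo member); the difference is +1.4 kcal/mol both times: unchanged to the tenth.

From 315 reactions of this class 533 pairs were formed and counted: the median sizes are 4.8 kcal/mol for the shift of a reaction energy and 0.5 kcal/mol for the change of a difference; in eight pairs out of ten the change stays at 0.8 kcal/mol or less; for the 421 pairs that can be ranked at M06-2X/def2-TZVP, the ranking at ωB97M-V/def2-TZVP is the same in 389, reversed in none and too close to call in 32; this pair was itself counted.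

Looking ahead to the next pair of this class, no correction is applied: the difference at M06-2X/def2-TZVP is taken over at ωB97M-V/def2-TZVP, and eight times out of ten that misses by 0.8 kcal/mol or less; of the 421 ranked pairs the ranking survives in 389; for a single reaction energy the median shift is 4.8 kcal/mol, two times the difference's 0.5 kcal/mol or more; the 0.8 kcal/mol reflects how the differences scatter, not how accurate either level is.

The rule holds exactly here: the difference is the same to the tenth at both settings; and the methoxy member keeps the lower reaction energy from M06-2X/def2-TZVP to ωB97M-V/def2-TZVP.

How often such an estimate holds was counted on some computed cases of the class; for further cases it may hold less often.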